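`C[c:6]1[n:10][n:5][cH:1][n:3][n:9]1.COC(=O)[CH:4]=[CH2:2]>>COC(=O)[C@@H:4]1[C@:6]2(C)[N:10]=[N:5][C@@H:1]([N:3]=[N:9]2)[CH2:2]1`

`C[c:6]1[n:10][n:5][cH:1][n:3][n:9]1.CNC(=O)[CH:4]=[CH2:2]>>CNC(=O)[C@@H:4]1[C@@:6]2(C)[N:10]=[N:5][C@H:1]([N:3]=[N:9]2)[CH2:2]1`

One class holds both reactions shown: taken from left to right as drawn, either one is a Diels-Alder reaction of an azine with an alkene or allene.

Both reactions share one left-hand partner, `C[c:6]1[n:10][n:5][cH:1][n:3][n:9]1`, a six-membered ring of two carbon and four nitrogen atoms that bears one methyl group. That methyl group stands on C6, and C1 carries a hydrogen. The other left-hand partner is `[CH2:2]=[CH:4]C(=O)OC` in the methoxycarbonyl member and `[CH2:2]=[CH:4]C(=O)NC` in the methylcarbamoyl member, each an alkene with a methylene end, C2, and a substituted end, C4. The right-hand side of each reaction holds one bicyclic molecule: `COC(=O)[C@H:4]1[CH2:2][C@H:1]2[N:5]=[N:10][C@:6]1(C)[N:9]=[N:3]2` in the methoxycarbonyl member, `CNC(=O)[C@H:4]1[CH2:2][C@H:1]2[N:3]=[N:9][C@:6]1(C)[N:10]=[N:5]2` in the methylcarbamoyl member. Its new bonds are C6-C4 and C1-C2, and C6 and C1 are bridgeheads joined through three bridges. No link between two atoms is gone. C4-C2 drops to a single bond, as do C6-N9, C6-N10, N5-C1 and N3-C1, while N9-N3 and N10-N5 rise to double bonds. The one group that is changed stands directly on C4, an atom whose bonds change, on both sides of each reaction. Its carbonyl carbon is bonded to C4 and carries a methoxy group in the methoxycarbonyl member, a methylamino group in the methylcarbamoyl member. On the right-hand side, C4 is a ring carbon next to the bridgehead C6.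

Two reaction energies within 1.0 kcal/mol of each other are too close to call; otherwise the more negative one is named as the lower; for both members the reaction energy is taken between the separate, relaxed molecules of the two sides, right-hand side less left-hand side; the structures of reactants and products were optimised once, in the gas phase, and both media use them; neither the kind of energy nor the level changes: each number is an electronic reaction energy at B3LYP-D3(BJ)/def2-SVP. The methoxycarbonyl member has a reaction energy of -21.0 kcal/mol in the gas phase, the methylcarbamoyl member one of -22.9 kcal/mol; the two differ by 1.9 kcal/mol, with the methylcarbamoyl member the lower. The reaction energies in a conductor-like polarizable continuum model of toluene are -20.3 kcal/mol (the methoxycarbonyl member) and -21.0 kcal/mol (the methylcarbamoyl member), 0.7 kcal/mol from each other: no lower member is named. Subtracting the methoxycarbonyl member's reaction energy from the methylcarbamoyl member's gives the energy of a formal exchange: the methylcarbamoyl member's reaction forwards, the methoxycarbonyl member's backwards. The methoxycarbonyl member's reaction energy shifts by +0.7 kcal/mol between the gas phase and the conductor-like model of toluene; the methylcarbamoyl member's shifts by +1.9 kcal/mol; the difference reads -1.9 kcal/mol in the gas phase and -0.7 kcal/mol in the conductor-like model of toluene and so changes by 1.2 kcal/mol. In this class, where 319 pairs of 277 reactions are counted, 0.4 kcal/mol is the median size of a difference's change, 0.9 kcal/mol that of a reaction energy's shift; in eight pairs out of ten the change is 0.7 kcal/mol or less; for the 233 pairs that can be ranked in the gas phase, the ranking in the conductor-like model of toluene is the same in 217, reversed in none and too close to call in 16; the pairs counted for the class include this pair. In the case of one more pair from this class, take the difference in the conductor-like model of toluene to be its value in the gas phase: within 0.7 kcal/mol of that value eight times out of ten; in 217 of the 233 ranked pairs the lower member stays the same; a difference changes by 0.4 kcal/mol in the median, a reaction energy on its own shifts by 0.9 kcal/mol: at least twice as much; agreement between the two settings is counted; the accuracy of the continuum model is a separate matter. The rule, applied to this pair, misses by 1.2 kcal/mol, outside the 0.7 kcal/mol allowed; and a ranking is possible in the gas phase (the methylcarbamoyl member lower) but not in the conductor-like model of toluene.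

How often such an estimate holds was counted on some computed cases of the class; for further cases it may hold less often.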